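I start where the forecaster started. The forecaster thought of one ring closure, with both new bonds expected to form in a single transition state. Let me set the molecules down before I follow that reasoning. Partner A is `C[C:8]#[N+:3][O-:6]`, which bears N3, O6 and C8, and partner B is `[CH2:1]=[C:5](CC)C(=O)OC`, which bears C1 and C5. The whole change is `C[C:8]#[N+:3][O-:6].CC[C:5](C(=O)OC)=[CH2:1]>>CC[C@@:5]1(C(=O)OC)[C:8](C)=[N:3][O:6][CH2:1]1`. I read the drawing. C8-C5 forms. O6-C1 forms. C5 already carries an ethyl group and an ester group, and C1 is a plain methylene end. The product ring has five members, and C5 ends with four carbon neighbours.

Now the reasoning itself. The forecaster reasoned that the ester would pull down the empty orbital of the alkene. It reasoned that this orbital should be weighted toward the methylene end, and that the filled orbital of the other molecule should be weighted toward oxygen. The oxygen contact was therefore expected to be the tighter of the two at the saddle point. The carbon contact was expected to stay longer, since the forecaster thought the two groups on that carbon would get in the way.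

On the position along the path, the forecaster argued from two sides. Trading pi bonds for sigma bonds should release energy, and that should push the saddle point toward the reactants. The forecaster thought that bending the linear molecule and building the fully substituted carbon would push it back. It concluded that the saddle point would be central.

For the height, the forecaster assumed that such additions would be easy from the complex. It reasoned that the new quaternary carbon and the lost rotational freedom should add to the climb.

I turn to the computed geometry. I take the carbon contact. The optimised saddle point has a C8-C5 distance of 2.25 Å at the transition state. The forecast of 2.32 Å for C8-C5 is 0.07 Å longer than the calculated value and counts as a hit. Next the oxygen contact. There I find an O6-C1 distance of 2.15 Å. For this second contact, the forecast of 2.10 Å for O6-C1 is 0.05 Å shorter than the calculated value and counts as a hit.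

How far have the bonds come? I need a definition: by bond order is meant the Wiberg bond order in the IAO basis, by charge the IAO charge, at B3LYP-D3(BJ)/def2-SVP. With that fixed, C8-C5 has covered 29% of the way to its product bond order at the transition state, and O6-C1 has covered 32% of the way to its product bond order. I also note that the two forming bonds have made 31% of their change in bond order on average. As to where the saddle point lies on the path: the blind forecast that the transition state would be central does not hold: this is an early transition state.

What does it cost to reach this geometry? I fix the convention: the level is ωB97M-V/def2-TZVP//B3LYP-D3(BJ)/def2-SVP in the gas phase and the energies are given in free energy (harmonic, 1 M), unless something else is named; a barrier is counted from the complex of the two partners. I split the electronic climb into its parts. The 20.6 kcal/mol of electronic energy to distort partner A, the 5.5 kcal/mol of electronic energy to distort partner B and the electronic interaction energy of -19.0 kcal/mol between them add up to the barrier of 7.1 kcal/mol in electronic energy above the separated molecules at B3LYP-D3(BJ)/def2-SVP in the gas phase. I set the two distortions side by side: the electronic distortion energy of partner A at B3LYP-D3(BJ)/def2-SVP in the gas phase, 20.6 kcal/mol, is larger than that of partner B, 5.5 kcal/mol.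

I look at the far end of the path. The calculation gives a reaction energy in free energy (harmonic, 1 M) between the minima at the two ends of the path at ωB97M-V/def2-TZVP//B3LYP-D3(BJ)/def2-SVP in the gas phase that comes to -32.4 kcal/mol.

Only the height is left. The climb comes out as a barrier in free energy (harmonic, 1 M) above the complex of the two partners at ωB97M-V/def2-TZVP//B3LYP-D3(BJ)/def2-SVP in the gas phase that comes to 21.0 kcal/mol. On that height, the blind forecast of 21.0 kcal/mol for the barrier in free energy (harmonic, 1 M) above the complex of the two partners at ωB97M-V/def2-TZVP//B3LYP-D3(BJ)/def2-SVP in the gas phase is exactly the calculated value and counts as a hit.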